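`CC(C)C/[CH:1]=[CH:2]/[CH2:8][SiH3:9]`

How far has the silyl group moved from C8 towards C1 at the saddle point of this step, and what does that passage cost? The step as drawn is `CC(C)C/[CH:1]=[CH:2]/[CH2:8][SiH3:9]>>CC(C)C[C@@H:1]([CH:2]=[CH2:8])[SiH3:9]`. As drawn, from left to right, this step is a 1,3-silyl shift of an allylsilane.

Begin with the drawn structures. In the reactant, Si9 carries three hydrogens and sits on the methylene carbon C8. C8 is joined to C2, and C2 is joined by a double bond to C1. C1 carries one hydrogen and an isobutyl group, while C8 carries only hydrogens. In the product, Si9 sits on C1, which now bears four different groups, and C2 and C8 form a terminal vinyl group. Si9-C1 forms and Si9-C8 breaks. Within the chain, C8-C2 rises to a double bond and C2-C1 drops to a single bond. The silicon therefore moves between the two ends of a three-carbon unit, from an unsubstituted carbon to the one with the isobutyl group. Three things are open. How strongly is the silicon bound to each end at the saddle point? Does the path pass through any intermediate? Which atoms take up charge on the way?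

The reactant has Si9-C8 at 1.90 Å at the reactant end of the path, and the product has Si9-C1 at 1.91 Å at the product end of the path. The optimised saddle point has lengths of 2.31 Å for Si9-C1 and 2.32 Å for Si9-C8 at the transition state. Do equal distances mean equal progress? By bond order is meant the Wiberg bond order in the IAO basis, by charge the IAO charge, at B3LYP-D3(BJ)/def2-SVP. On this measure, the saddle point has an Si9-C1 bond order of 0.27 at the transition state and an Si9-C8 bond order of 0.27. Within the carbon chain, it has a C8-C2 bond order of 1.28 and a C2-C1 bond order of 1.28.

Each bond also has its own total change to cover, so which one has come further? Si9-C1 stands at 28% of its change in bond order, and Si9-C8 stands at 73% of its change in bond order. At the transition state, Si9-C8 is further along than Si9-C1. Where does the saddle point lie between the two ends? On average the two forming and breaking bonds stand at 51% of their change in bond order at the transition state, and the transition state is central. As for intermediates, the path has a single stage, with a synchronicity of 0.56 at the transition state.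

Now the charges on the atoms at the two ends of the moving bond. Si9 carries 0.63 e on Si9 at the reactant end of the path, and then 0.74 e on Si9 at the transition state. The departure carbon has -0.51 e on C8 at the reactant end of the path, and then -0.46 e on C8 at the transition state. The receiving carbon has -0.14 e on C1 at the reactant end of the path, and then -0.27 e on C1 at the transition state.

How high is the climb to this structure? Unless something else is named, an energy here is an electronic energy at ωB97M-V/def2-TZVP on geometries from B3LYP-D3(BJ)/def2-SVP in the gas phase, and a barrier is counted from the reactant at its lowest located minimum. In the calculation, keeping the structures of the saddle point and of the minima on both sides as B3LYP-D3(BJ)/def2-SVP gave them, the barrier in electronic energy above the reactant at its lowest located minimum in the gas phase is 51.1 kcal/mol at B3LYP-D3(BJ)/def2-SVP, 47.3 kcal/mol at M06-2X/def2-TZVP, 48.0 kcal/mol at PBE0-D3(BJ)/def2-SVP, 49.4 kcal/mol at ωB97X-D/def2-TZVP and 48.6 kcal/mol at ωB97M-V/def2-TZVP. What does a continuum medium do to that barrier? Going from the gas phase to the SMD (solvation model based on density) continuum model of acetonitrile at B3LYP-D3(BJ)/def2-SVP, in electronic energy, moves the barrier, counted from the reactant at its lowest located minimum, by 0.5 kcal/mol, which counts as about the same. Where, finally, does the step end? The calculation arrives at a reaction energy of 3.1 kcal/mol in electronic energy between the separate, relaxed molecules of the two sides at ωB97M-V/def2-TZVP//B3LYP-D3(BJ)/def2-SVP in the gas phase.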